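Which groups sit on or next to the reacting atoms? The partner `C=C/[CH:6]=[N+:3](\C)[CH2-:9]` carries a vinyl group on C6, a bare methylene end at C9, and a methyl group on N3 between them. The alkyne `OC[C:5]#[CH:4]` has a hydroxymethyl group on C5 and a hydrogen on C4; in `CO[C:5]#[CH:4]` a methoxy group stands on C5 in its place. The whole step, drawn for the hydroxymethyl member, is `C=C/[CH:6]=[N+:3](\C)[CH2-:9].OC[C:5]#[CH:4]>>C=C[C@@H:6]1[N:3](C)[CH2:9][CH:4]=[C:5]1CO`. Two bonds form, C6-C5 and C9-C4, and a ring of five atoms closes through N3. The one change sits on C5, an atom that gains a bond. In the methoxy member oxygen is bonded straight to C5; in the hydroxymethyl member a carbon stands there, with the oxygen on that carbon.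

What should that change do? The forecaster reasoned that the hydroxymethyl group would leave the triple bond close to an unsubstituted one. It expected the methoxy oxygen to push a lone pair into the triple bond and to build electron density at C4. The forecaster argued that this would work against the partner, whose nucleophilic methylene C9 would have to bond to that same carbon. The orbital gap driving the addition should also grow. The forecaster expected the hydroxymethyl member to have the lower barrier, and it guessed the size of the gap.

Unless something else is named, barriers are counted from the separated molecules and given in electronic energy, in the gas phase, at ωB97M-V/def2-TZVP//B3LYP-D3(BJ)/def2-SVP. On the direction, the blind forecast that the hydroxymethyl member would have the lower barrier holds: the barrier in electronic energy above the separated molecules at ωB97M-V/def2-TZVP//B3LYP-D3(BJ)/def2-SVP in the gas phase for the methoxy member, 0.6 kcal/mol, is higher than that for the hydroxymethyl member, -1.6 kcal/mol. The blind forecast of 2.5 kcal/mol for the gap by which the hydroxymethyl member would lie below the other, both barriers taken in electronic energy above the separated molecules at ωB97M-V/def2-TZVP//B3LYP-D3(BJ)/def2-SVP in the gas phase, came out 0.3 kcal/mol too large, which counts as a hit. From one member to the other, the barrier in electronic energy above the separated molecules at ωB97M-V/def2-TZVP//B3LYP-D3(BJ)/def2-SVP in the gas phase of the hydroxymethyl member lies 2.2 kcal/mol below that of the methoxy member.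

An energy gap leaves open what differs at the transition states, and that question needs structures. Before any charge or progress is read, a definition is needed: by bond order is meant the Wiberg bond order in the IAO basis, by charge the IAO charge, at B3LYP-D3(BJ)/def2-SVP. How far along the path do the saddle points sit? The transition state is early in both members.

The group sits on C5, and the new bond at C5 is C6-C5. How long is that contact in each member? C6-C5 at the transition state of the methoxy member, 2.48 Å, is shorter than that bond at the transition state of the hydroxymethyl member, 2.61 Å. Then C9-C4, the new bond at the hydrogen end of the alkyne: what length does it show? C9-C4 at the transition state of the methoxy member, 2.53 Å, is longer than that bond at the transition state of the hydroxymethyl member, 2.38 Å. The two contacts can also be read against each other, one member at a time. C9-C4 at the transition state of the methoxy member, 2.53 Å, is longer than C6-C5, 2.48 Å, and at the transition state of the methoxy member, C9-C4 and C6-C5 are about equally far along. C6-C5 at the transition state of the hydroxymethyl member, 2.61 Å, is longer than C9-C4, 2.38 Å.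

What charge do the two alkyne carbons carry at these points? The charge on C5 at the transition state of the methoxy member, 0.11 e, is more positive than that at the transition state of the hydroxymethyl member, -0.09 e. The charge on C4 at the transition state of the methoxy member, -0.36 e, is more negative than that at the transition state of the hydroxymethyl member, -0.26 e. And what of C6 and C9? The two members are about the same in the charge on C6 and the charge on C9, all at the transition state. Where does the step end, once the ring is closed? The reaction energy in electronic energy between the separate, relaxed molecules of the two sides at ωB97M-V/def2-TZVP//B3LYP-D3(BJ)/def2-SVP in the gas phase for the methoxy member, -93.7 kcal/mol, is lower than that for the hydroxymethyl member, -85.1 kcal/mol.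

And the C6-C5 distance at the transition state: does it go with the barrier?

In this pair the lower barrier in electronic energy above the separated molecules at ωB97M-V/def2-TZVP//B3LYP-D3(BJ)/def2-SVP in the gas phase goes with the longer C6-C5 distance at the transition state.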